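The bonds to make and break are read from the drawn reaction, `CO[C:4]1=[C:2](F)[CH2:3][C:7](=O)[O:8][CH2:6]1>>CO[C:4]([C:2](F)=[CH2:3])=[CH2:6].O=[C:7]=[O:8]`. Two bonds break, C3-C7 and C6-O8, and no bond forms between atoms that were apart. The reactant `CO[C:4]1=[C:2](F)[CH2:3][C:7](=O)[O:8][CH2:6]1` is a six-membered cyclic ester. Walk round its ring from C4: next come C2, C3, C7, O8 and C6, and C6 is bonded back to C4. C4 bears the methoxy group and C2 bears the fluorine, and these two carbons share the ring's double bond. C3 is a methylene between C2 and the carbonyl carbon C7. C6 is a methylene between C4 and the ring oxygen O8. Cut C3-C7 and C6-O8 and the ring falls into two molecules. C7 departs with O8 and its carbonyl oxygen as carbon dioxide, `O=[C:7]=[O:8]`. The four carbons C3, C2, C4 and C6 stay in one chain, and that chain is the diene `[CH2:3]=[C:2](F)[C:4](=[CH2:6])OC`. For the valences to come out right, three bonds gain double-bond character. C3-C2 rises to a double bond, C4-C6 rises to a double bond, and O8-C7 rises to a double bond, which gives carbon dioxide its second carbon-oxygen double bond. C2-C4, the double bond of the ring, drops to a single bond and becomes the link between the two alkene units of the diene. The methoxy group and the fluorine ride along untouched on C4 and C2, and C3 and C6 each end as a methylene end of the diene. What does it cost to take this ring apart?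

Energies are electronic, at B3LYP-D3(BJ)/def2-SVP; the barrier is counted from the minimum at the reactant end of the path; each number in a solvent rests on single points at the gas-phase geometries and is set against the gas phase; 0.5 kcal/mol or less counts as about the same. The calculation gives this step a barrier of 39.8 kcal/mol in the gas phase. Acetonitrile lowers the barrier by 5.1 kcal/mol in the conductor-like model and lowers it by 4.3 kcal/mol in SMD. C7 is the one carbon of the ring that ends up outside the diene. Toluene lowers the barrier by 2.6 kcal/mol in the conductor-like model and lowers it by 1.7 kcal/mol in SMD. O8 is the one oxygen in the ring as drawn, and it ends up in carbon dioxide. In the conductor-like model the barrier comes out 2.5 kcal/mol lower in acetonitrile than in toluene. Charges are IAO charges. The labelled atoms are C2, C3, C4, C6, C7 and O8, the atoms of the ring in the reactant as drawn, and at them C3-C7 and C6-O8 break, C3-C2, C4-C6 and O8-C7 rise to double bonds, and C2-C4 drops to a single bond. Signs aside, the labelled atoms bear 0.44 e more charge at the transition state than at the reactant end of the path. Take 100 steps computed alike whose labelled atoms bear over 0.10 e more charge, signs aside, at the transition state: acetonitrile in the conductor-like model lowers the barrier in 64 of them, leaves it about the same in 20 and raises it in 16; this step is among the 64 with the lower barrier; in SMD acetonitrile lowers this step's barrier.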